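Student: When people quote "the barrier" for this step, which number do they mean?

Tutor: Take the reaction as drawn: `CO[c:7]1o[cH:5][cH:2][cH:1]1.COC(OC)[CH:8]=[O:9]>>COC(OC)[C@@H:8]1[C@@:7]2(OC)O[C@H:5]([CH:2]=[CH:1]2)[O:9]1`. The methoxy group sits on C7, and the ring oxygen joins C7 to C5, which carries a hydrogen. The dimethoxymethyl group sits on C8, the carbonyl carbon, whose oxygen is O9. Two bonds form, C7-C8 and C5-O9. C7-C1, C2-C5 and C8-O9 each drop to a single bond, and C1-C2 rises to a double bond. At the transition state the reacting atoms form a ring of six atoms, and it is endo with the dimethoxymethyl group as reference.

As drawn, from left to right, this step is a hetero-Diels-Alder reaction of a diene with a heterodienophile.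

So how high is the saddle point of this step? In which kind of energy, and counted from where?

We need a convention: unless the sentence names something else, read every energy as electronic energy at ωB97M-V/def2-TZVP on geometries from B3LYP-D3(BJ)/def2-SVP in the gas phase and every barrier as measured from the separated molecules. On that footing the step has a 21.1 kcal/mol barrier in electronic energy above the separated molecules at ωB97M-V/def2-TZVP//B3LYP-D3(BJ)/def2-SVP in the gas phase.

Now go through the kinds of energy in turn. Zero-point energy gives a 22.6 kcal/mol barrier in electronic energy with zero-point energy above the separated molecules at ωB97M-V/def2-TZVP//B3LYP-D3(BJ)/def2-SVP in the gas phase. Enthalpy comes next, with a 21.8 kcal/mol barrier in enthalpy above the separated molecules at ωB97M-V/def2-TZVP//B3LYP-D3(BJ)/def2-SVP in the gas phase. Free energy gives a 36.6 kcal/mol barrier in free energy (harmonic, 1 atm) above the separated molecules at ωB97M-V/def2-TZVP//B3LYP-D3(BJ)/def2-SVP in the gas phase.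

The soft vibrations can be handled another way. The treatment of low modes after Grimme gives each vibration an entropy between that of a harmonic oscillator and that of a free rotor, closer to the rotor the softer the vibration, while zero-point energy and enthalpy stay harmonic. Under that treatment the calculation finds a 37.1 kcal/mol barrier in free energy (low modes after Grimme, 1 atm) above the separated molecules at ωB97M-V/def2-TZVP//B3LYP-D3(BJ)/def2-SVP in the gas phase.

The standard state is the remaining setting to change. The harmonic treatment then gives a 34.7 kcal/mol barrier in free energy (harmonic, 1 M) above the separated molecules at ωB97M-V/def2-TZVP//B3LYP-D3(BJ)/def2-SVP in the gas phase. With the Grimme treatment the step has a 35.2 kcal/mol barrier in free energy (low modes after Grimme, 1 M) above the separated molecules at ωB97M-V/def2-TZVP//B3LYP-D3(BJ)/def2-SVP in the gas phase.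

Every barrier so far starts from the separated molecules. What happens when the count starts from the complex that the two partners form? That zero gives a 26.9 kcal/mol barrier in electronic energy above the complex of the two partners at ωB97M-V/def2-TZVP//B3LYP-D3(BJ)/def2-SVP in the gas phase. Free energy from that zero gives a 31.2 kcal/mol barrier in free energy (harmonic, 1 M) above the complex of the two partners at ωB97M-V/def2-TZVP//B3LYP-D3(BJ)/def2-SVP in the gas phase.

How far apart do the two zeros lie? Counted from the complex of the two partners the barrier in electronic energy at B3LYP-D3(BJ)/def2-SVP in the gas phase is 8.4 kcal/mol higher than counted from the separated molecules. Keep basis-set superposition in mind: with a double-zeta basis, partners that sit close use each other's basis functions, so the complex and the saddle point both come out a few kcal/mol too low relative to the separated molecules.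

Where does the step lead? The path closes with a reaction energy that comes to 8.6 kcal/mol in electronic energy between the minima at the two ends of the path at B3LYP-D3(BJ)/def2-SVP in the gas phase. The calculation also gives a reaction energy that comes to 1.8 kcal/mol in electronic energy between the minima at the two ends of the path at ωB97M-V/def2-TZVP//B3LYP-D3(BJ)/def2-SVP in the gas phase.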